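What the forecaster had before it in this case was the drawn step, the bonds that change, the level and the medium; it had none of the calculated numbers. The step as drawn is `[CH2:5](CCC[N:9]([C@H]1C[C@]2(N(C)C)C[C@@H]([C@H]1[C@@H](C2)c1ccccc1)c1ccccc1)CCN1CCCC1)[Br:6]>>c1ccccc1[C@H]1[C@@H]2[C@@H](c3ccccc3)C[C@](N(C)C)(C1)C[C@@H]2[N+:9]1(CCC[CH2:5]1)CCN1CCCC1.[Br-:6]`. This is a cyclisation in which an amine drives out bromide from its own chain. On the left, N9 carries three carbon substituents, and one of them is a four-carbon chain whose terminal carbon C5 bears Br6. N9-C5 forms and C5-Br6 breaks. The cage and its other groups stand outside the list of changing bonds. The product carries a new five-membered ring around a positively charged nitrogen, beside a bromide ion.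

The forecaster reasoned that a neutral molecule becoming a cation and an anion would separate charge in the gas phase and that the transition state should be late. It thought the primary carbon C5 and the bromide leaving group should help the barrier. It reasoned that the tether should spare the barrier an entropy cost. The short chain should bend the approach at C5. N9 should pay a penalty as it pyramidalises toward a fourth substituent. The forecaster expected the nearby cationic charge to hold the departing bromide in an ion pair. That should lower the barrier relative to an intermolecular gas-phase case. The forecaster concluded that these pulls would come to one barrier value. The forecaster expected C5-Br6 to be stretched past its normal length, with strong ionic character. It expected N9-C5 to be longer than in the product but advanced, because charge separation would demand a late transition state.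

OrbMol v2 (a neural network potential) supplied both energies and geometries. For the energies, the scale is gas-phase free energy (1 atm, 298 K, low modes treated after Grimme), from the reactant-side minimum. The computation finds a barrier that comes to 24.4 kcal/mol. The blind forecast of 24.0 kcal/mol for the barrier ended up 0.4 kcal/mol too low. Next comes a 4.3 kcal/mol reaction energy between the path's two minima, where the products remain together as an ion pair. One initial conformer lies behind the barrier.

The bonds are the remaining question. GFN2-xTB supplied the Wiberg bond orders. The two changing bonds carry a C5-Br6 bond order of 0.57 at the saddle and an N9-C5 bond order of 0.30. By these bond orders, the saddle lies earlier than the late transition state that the forecaster expected. For the departing bromide, the optimised structures have C5-Br6 measuring 1.96 Å at the path's start and a C5-Br6 distance of 2.48 Å in the transition structure. The forecast of 2.50 Å for C5-Br6 turned out 0.02 Å too long. For the attacking nitrogen, they have N9-C5 at 1.54 Å at the end of the path and an N9-C5 distance of 2.10 Å at the saddle. The guess of 2.02 Å for N9-C5 came out 0.08 Å too short. The potential was fitted to ωB97M-V/def2-TZVPD. The uphill reaction energy belongs to the gas phase. A polar solvent stabilises the ammonium and bromide ions, and there such a ring closure runs downhill.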